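Start with the frontier orbitals of the two molecules in this step: partner A is `[O-:1][N+:6]#[C:2]c1cccs1`, which bears O1, C2 and N6, and partner B is `C[C:8]#[C:9]OC`, which bears C8 and C9. Partner A offers the HOMO of partner A at -6.3 eV at B3LYP-D3(BJ)/def2-SVP and the LUMO of partner A at -1.7 eV at B3LYP-D3(BJ)/def2-SVP. Partner B offers the HOMO of partner B at -6.2 eV at B3LYP-D3(BJ)/def2-SVP and the LUMO of partner B at 1.5 eV at B3LYP-D3(BJ)/def2-SVP. Which filled orbital lies closest to which empty one? The gap from the HOMO of partner A to the LUMO of partner B at B3LYP-D3(BJ)/def2-SVP, 7.8 eV, is larger than the gap from the HOMO of partner B to the LUMO of partner A at B3LYP-D3(BJ)/def2-SVP, 4.4 eV.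

Now the drawing, read from left to right: `c1csc([C:2]#[N+:6][O-:1])c1.CO[C:9]#[C:8]C>>CO[c:9]1[c:2](-c2cccs2)[n:6][o:1][c:8]1C`. As drawn, from left to right, this step is a 1,3-dipolar cycloaddition of a nitrile oxide to an alkyne. On partner A the chain runs O1, N6, C2, and C2 carries the thiophene ring. On partner B a triple bond joins C9 and C8; C9 carries the methoxy group and C8 the methyl group. Two bonds have to form, C2-C9 and O1-C8, and they close a five-membered ring made of C2, N6, O1, C8 and C9. No bond is drawn as breaking. C2-N6 and C9-C8 are drawn as triple bonds on the left and as ring bonds on the right, while N6-O1 is drawn as a single bond on both sides. In the product the methoxy group stands on C9, next to C2 with its thiophene ring, and the methyl group stands on C8, next to O1.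

A word on terms: by bond order is meant the Wiberg bond order in the IAO basis, by charge the IAO charge, at B3LYP-D3(BJ)/def2-SVP. How far apart are the reacting atoms at the saddle point, and how much of the change has happened there? Does charge cross from one partner to the other on the way up? What does it cost to bend each partner into shape? How high is the climb, and where does the step end?

The optimised structure has lengths of 2.22 Å for C2-C9 and 2.38 Å for O1-C8 at the transition state. The finished ring carries C2-C9 at 1.44 Å at the product end of the path and O1-C8 at 1.36 Å. In bond order the saddle point shows a C2-C9 bond order of 0.25 at the transition state and an O1-C8 bond order of 0.18. The bonds already present in the partners show a C2-N6 bond order of 2.05, a C9-C8 bond order of 2.44 and an N6-O1 bond order of 1.43. On average the two forming bonds stand at 19% of their change in bond order, and the saddle point is early. The structure has a synchronicity of 0.86 at the transition state, and along the path the bonds change in one stage.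

What about the orbital gaps and actual charge flow? The calculation has a net charge of 0.00 e on partner A at the transition state and a net charge of 0.00 e on partner B at the transition state.

Bending the partners has a price, and energies enter here. The level is ωB97M-V/def2-TZVP//B3LYP-D3(BJ)/def2-SVP in the gas phase, the energies are given in electronic energy and a barrier is counted from the complex of the two partners, unless something else is named. The electronic distortion energy of partner B at B3LYP-D3(BJ)/def2-SVP in the gas phase, 8.3 kcal/mol, is smaller than that of partner A, 17.5 kcal/mol. Against that bill stands an electronic interaction energy of -13.9 kcal/mol between the two distorted partners at the transition state at B3LYP-D3(BJ)/def2-SVP in the gas phase.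

For the height of the step, the calculation gives a barrier of 21.0 kcal/mol at ωB97M-V/def2-TZVP//B3LYP-D3(BJ)/def2-SVP in the gas phase, in electronic energy, above the complex of the two partners. The path closes with a -82.3 kcal/mol reaction energy at ωB97M-V/def2-TZVP//B3LYP-D3(BJ)/def2-SVP in the gas phase, in electronic energy, between the minima at the two ends of the path.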